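In the diene `F/[CH:4]=[CH:2]/[CH:8]=[CH2:1]` a fluorine sits on C4, one end of the four-carbon chain, while the other end, C1, is an unsubstituted methylene. In its partner `CO[C:6]1=[CH:5]CCC1=O` the reacting double bond C5-C6 lies inside a five-membered ring. C6 carries a methoxy group and is also bonded to the carbonyl carbon of the ketone; C5 carries one hydrogen and a ring methylene.

What has to happen to reach `CO[C@:6]12C(=O)CC[C@H:5]1[CH2:1][CH:8]=[CH:2][C@H:4]2F`? C1-C5 forms and C4-C6 forms, so the fluorine-bearing carbon becomes attached to the methoxy-bearing carbon. C1-C8 drops to a single bond, C2-C4 drops to a single bond and C5-C6 drops to a single bond, while C8-C2 rises to a double bond. The product holds a new six-membered carbocycle joined to the cyclopentanone along C5-C6.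

What does the saddle point look like? The reacting atoms form a ring of six atoms there, and the approach is endo. Its geometry, like those of the minima on both sides, was optimised at B3LYP-D3(BJ)/def2-SVP in the gas phase.

How high is the barrier, and how does the number depend on the level at which the energy is evaluated on these optimised structures? One convention comes before any energy: unless something else is named, an energy here is an electronic energy at B3LYP-D3(BJ)/def2-SVP in the gas phase, and a barrier is counted from the separated molecules.

For the climb to this saddle point, with the saddle point and the minima on both sides kept as optimised at B3LYP-D3(BJ)/def2-SVP, the barrier in electronic energy above the separated molecules in the gas phase comes to 11.0 kcal/mol at B3LYP-D3(BJ)/def2-SVP, 14.5 kcal/mol at M06-2X/6-31G(d) and 9.7 kcal/mol at PBE0-D3(BJ)/def2-SVP.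

What does the step give back once both new bonds are closed? At the geometry's own level the calculation finds a -36.2 kcal/mol reaction energy in electronic energy between the separate, relaxed molecules of the two sides at B3LYP-D3(BJ)/def2-SVP in the gas phase. The first single-point level yields a -42.1 kcal/mol reaction energy in electronic energy between the separate, relaxed molecules of the two sides at M06-2X/6-31G(d)//B3LYP-D3(BJ)/def2-SVP in the gas phase. The remaining one has a -44.3 kcal/mol reaction energy in electronic energy between the separate, relaxed molecules of the two sides at PBE0-D3(BJ)/def2-SVP//B3LYP-D3(BJ)/def2-SVP in the gas phase.

How large is each shift of the barrier against the geometry's own level? For the first of the two other levels, in electronic energy in the gas phase, the change from B3LYP-D3(BJ)/def2-SVP to M06-2X/6-31G(d)//B3LYP-D3(BJ)/def2-SVP raises the barrier, counted from the separated molecules, by 3.5 kcal/mol. For the second, in electronic energy in the gas phase, the change from B3LYP-D3(BJ)/def2-SVP to PBE0-D3(BJ)/def2-SVP//B3LYP-D3(BJ)/def2-SVP lowers the barrier, counted from the separated molecules, by 1.3 kcal/mol.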